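`COC(=O)[C:6](S(C)(=O)=O)=[N+:3]=[N-:1].FC(F)[C:8]#[CH:4]`

Study note on a diazo carbon meeting a terminal alkyne. C6 carries a methyl ester group and a methylsulfonyl group and has no hydrogen; its third neighbour is N3, which leads on to the terminal N1. In the alkyne, C8 carries the difluoromethyl group and C4 carries just its hydrogen. Written out, the step is `COC(=O)[C:6](S(C)(=O)=O)=[N+:3]=[N-:1].FC(F)[C:8]#[CH:4]>>COC(=O)[C@:6]1(S(C)(=O)=O)[N:3]=[N:1][C:8](C(F)F)=[CH:4]1`.

Start with the ends. The diazo unit is a row of three atoms, C6, N3 and N1, drawn with a formal plus on N3 and a formal minus on N1. The alkyne offers two carbons. Join the two ends of the row to those two carbons and a ring closes, so this is a cycloaddition.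

Which end goes to which carbon? The product settles that. C6-C4 forms, so the carbon with the ester and the sulfonyl group is tied to the carbon with the hydrogen. N1-C8 forms, so the terminal nitrogen is tied to the carbon with the difluoromethyl group.

Now walk round the product: C6, N3, N1, C8, C4 and back to C6, a five-membered ring. C6 ends up with four single bonds, to the ester carbon, to sulfur, to N3 and to C4, and the product is drawn as one configuration at that centre. The formal charges of the diazo unit are gone in the drawn product. Nothing leaves: both nitrogens stay in the ring, and the ester, the sulfonyl group and the difluoromethyl group come through untouched. The hydrogen stays on C4. The transition state of this step has the ester carbonyl group s-trans to the reacting C6-N3 double bond.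

No structure was relaxed in a solvent: each number there rests on single points at the gas-phase geometries and is set against the gas phase; energies are electronic, at B3LYP-D3(BJ)/def2-SVP, the barrier counted from the complex of the two partners; 0.5 kcal/mol or less counts as about the same. The calculation finds a barrier of 22.3 kcal/mol in the gas phase for this step. In acetonitrile the conductor-like model raises the barrier by 0.2 kcal/mol and SMD lowers it by 1.0 kcal/mol: the first counts as about the same as in the gas phase. In toluene the conductor-like model leaves the barrier unchanged to the tenth of a kcal/mol and SMD lowers it by 1.0 kcal/mol: the first counts as about the same as in the gas phase. Acetonitrile and toluene leave the barrier about where the other does, 0.2 kcal/mol apart, both in the conductor-like model. Charges are IAO charges. The labelled atoms are C6, N3 and N1 of the diazo unit and C8 and C4 of the alkyne: C6-C4 and N1-C8 form, C4-C8 is triple in the alkyne and double in the ring, and N3-N1 is drawn double on both sides. The labelled atoms bear 0.18 e less charge, whatever its sign, at the transition state than at the reactant end of the path. Of every 100 steps computed alike whose labelled atoms bear over 0.10 e less charge, signs aside, at the transition state, acetonitrile in the conductor-like model lowers the barrier in 31, leaves it about the same in 35 and raises it in 34: this step is one of the 35 with about the same barrier; in SMD acetonitrile lowers this step's barrier.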